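Question: in the reaction `CO[C:6]1=[C:3](OC)[C@H:8]([Si](C)(C)C)[C:7]1=O>>CO[C:6](/[C:3](OC)=[CH:8]/[Si](C)(C)C)=[C:7]=O`, which bonds have to change, and how high is the barrier of this step?

Answer: C7-C8 breaks, C7-C6 rises to a double bond, C3-C8 rises to a double bond, and C6-C3 drops to a single bond. The list stops there, with no new connection between atoms: every pair of atoms bonded in the product is already bonded in the reactant.

The reactant `CO[C:6]1=[C:3](OC)[C@H:8]([Si](C)(C)C)[C:7]1=O` is a four-membered ring ketone. Its ring runs from C6 to C3, on to C8, on to C7 and back to C6. C6 and C3 share the ring double bond and carry one methoxy group each. C8 carries a hydrogen and the trimethylsilyl group, and it is the one stereocentre as drawn. C7 is the carbonyl carbon, joined to C6 and to C8.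

Two electron pairs move in the drawing: the pair of C7-C8 goes over to C3-C8, and the double-bond pair of C6-C3 goes over to C7-C6. The carbon-oxygen double bond at C7 stays, and so do both methoxy groups and the trimethylsilyl group, each on its own carbon.

What comes out is the open chain `CO[C:6](=[C:7]=O)/[C:3](=[CH:8]/[Si](C)(C)C)OC`. C7 now stands in two double bonds, one to oxygen and one to C6: the product is a ketene. C6 keeps its methoxy group and is joined to C3 by a single bond. C3 keeps its methoxy group and is joined to C8 by a double bond, and C8 still carries the hydrogen and the trimethylsilyl group. The four-membered ring is gone, and with it the stereocentre at C8. What remains is the height of the barrier to this ring opening.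

No structure was relaxed in a solvent: each number there rests on single points at the gas-phase geometries and is set against the gas phase; energies are electronic, at B3LYP-D3(BJ)/def2-SVP, the barrier counted from the minimum at the reactant end of the path; 0.5 kcal/mol or less counts as about the same.

The calculation gives the ring opening a barrier of 25.3 kcal/mol in the gas phase.

In acetonitrile the conductor-like model raises the barrier by 1.2 kcal/mol and SMD raises it by 1.3 kcal/mol.

In toluene the conductor-like model raises the barrier by 0.6 kcal/mol and SMD raises it by 1.0 kcal/mol.

In the conductor-like model the barrier comes out 0.6 kcal/mol higher in acetonitrile than in toluene.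

The charges are IAO charges.

The labelled atoms are C3, C6, C7 and C8 as drawn, the carbons of the ring in the reactant, and the bonds that change at them are C7-C8, C7-C6, C3-C8 and C6-C3.

At the transition state the labelled atoms bear 0.14 e more charge, signs aside, than at the reactant end of the path.

In every 100 steps computed alike whose labelled atoms bear over 0.10 e more charge, signs aside, at the transition state, acetonitrile in the conductor-like model lowers the barrier in 62, raises it in 17 and leaves it about the same in 21: this step belongs to the 17 with the higher barrier; in SMD acetonitrile raises this step's barrier.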